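Student: How would I work out, from the structures alone, what the transition state of this insertion looks like and how high it lies?

Here is the problem as it is set. Take the reaction `C=C[C:6](=O)[CH:3](C)C.N=[C:2]=[CH2:1]>>[H]/N=[C:2](\[CH2:1][C:6](=O)C=C)[CH:3](C)C`, in which the ketone `C=C[C:6](=O)[CH:3](C)C` and the cumulene `[CH2:1]=[C:2]=N` give the single product `[H]/N=[C:2](\[CH2:1][C:6](=O)C=C)[CH:3](C)C`. On the convention: unless something else is named, an energy here is an electronic energy at B3LYP-D3/TZVP in the gas phase, and a barrier is counted from the separate reactants, each as the data set optimised it on its own. Bond orders and charges are ours, at B3LYP-D3(BJ)/def2-SVP on the geometries of the RGD1 data set; the energies are that set's own, at B3LYP-D3/TZVP; the set assigned the saddle point to this reaction with a trained classifier, and it reports no path followed from it at a DFT level. What is the barrier, and what are the distances C3-C2, C1-C6 and C3-C6 at the transition state?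

Begin with the drawings. In the ketone, C6 is the carbonyl carbon; it carries a vinyl group on one side and C3, the carbon with two methyl groups, on the other. In the second reactant, C1 is the methylene end and C2 is the middle carbon, doubly bonded to nitrogen as well. In the product, C3 sits on C2, and C1 sits on C6. So the bond C3-C6 breaks, the bond C3-C2 forms, and the bond C1-C6 forms. The bond C1-C2 is drawn double in the reactant and single in the product, so it drops to a single bond. The four atoms C3, C6, C1 and C2 make a ring of four at the transition state.

Now the question of height. The forecaster reasoned that a four-membered exchange of this kind should be costly, since it thought the carbon-carbon single bond to be broken strong and unpolarized. It also expected poor overlap for the migrating acyl group, and it expected no help from a hydrogen transfer. The forecaster judged that the groups would help a little, with C2 accepting electron density and C1 binding the acyl carbon.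

The calculation gives a barrier of 69.1 kcal/mol in electronic energy at B3LYP-D3/TZVP in the gas phase (above the separate reactants, each as the data set optimised it on its own). On the height: the blind forecast of 52.0 kcal/mol for the barrier in electronic energy at B3LYP-D3/TZVP in the gas phase (above the separate reactants, each as the data set optimised it on its own) was 17.1 kcal/mol too low. The calculation also gives a reaction energy of -26.5 kcal/mol in electronic energy at B3LYP-D3/TZVP in the gas phase (between the molecules of the two sides, each as the data set optimised it on its own). For the way back it gives a 95.7 kcal/mol reverse barrier in electronic energy at B3LYP-D3/TZVP in the gas phase (above the product as the data set optimised it on its own).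

Next, the geometry. The forecaster thought that C3, being secondary, would bind to C2 somewhat ahead of the loss of C3-C6. It therefore expected the new bond at C3 to be long but clearly developing, and it expected the old bond at C3 to be stretched well beyond a normal length.

The saddle point shows lengths of 2.66 Å for C3-C2 and 1.61 Å for C1-C6 and 2.07 Å for C3-C6 at the transition state. On the bond that forms at C3: the forecast of 2.15 Å for C3-C2 was 0.51 Å too short. On the bond that breaks: the forecast of 2.05 Å for C3-C6 was 0.02 Å too short, which counts as a hit.

How far has each bond changed in this one picture? A word on the measures: the charges are IAO charges and the bond orders are of Wiberg's kind, in the IAO basis, at B3LYP-D3(BJ)/def2-SVP on the data set's geometries. For the two new bonds, the bond order of C3-C2 at the transition state, 0.14, is smaller than that of C1-C6, 0.80. In shares of the change, C1-C6 has made 82% of its change in bond order at the transition state, and C3-C2 has made 14% of its change in bond order. For the old bond, C3-C6 has made 52% of its change in bond order. Between the two bonds at C3: C3-C6 is further along than C3-C2 at the transition state. So the forecaster's guess that C3 would bind to C2 ahead of the loss of C3-C6 did not hold. The former double bond shows a bond order of 1.16 for C1-C2 at the transition state. The charges around the ring are -0.21 e on C3 and 0.33 e on C2.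

In short: a barrier of 69.1 kcal/mol in electronic energy at B3LYP-D3/TZVP in the gas phase (above the separate reactants, each as the data set optimised it on its own); C3-C2 at 2.66 Å and C1-C6 at 1.61 Å and C3-C6 at 2.07 Å at the transition state.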